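`O[c:3]1[n:5][nH][c:9](O)[cH:4]1`

I start where the forecaster started. The forecaster pictured C9 reaching across the five-membered ring to bond with N5. The forecaster reasoned that nothing breaks formally, so that the cost would be paid in geometry and electronics alone.

Let me fix the structures before going on. The reactant is `O[c:3]1[n:5][nH][c:9](O)[cH:4]1`. It is a five-membered ring with two adjacent nitrogens and a hydroxyl group on each of C3 and C9. The product is `O[C:3]1=[CH:4][C:9]2(O)N[N:5]12`. C9-N5 forms. That closes a three-membered ring and leaves a four-membered ring beside it, and the two rings share the new bond. C9 ends with four single bonds.

Now the forecaster's argument. The forecaster argued that the delocalized ring would give up its whole stabilization. It reasoned that two small rings would have to be built in the same move. It thought the hydroxyl groups would give no real help. The forecaster concluded that the product should lie very high above the reactant, and that the transition state should therefore come late and look like the product. It expected a very high barrier, since no other bond formation would compensate. For a late transition state it expected C9-N5 to be already close to its final single-bond length.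

I turn to the calculation. I take the geometry of the new bond as my opening question. The calculation gives a C9-N5 distance of 1.79 Å at the transition state, against a C9-N5 distance of 1.47 Å at the product end of the path. At the transition state the bond is thus longer than the qualitative guess of a nearly final single-bond length suggests. The saddle point carries a single imaginary frequency of 545i cm-1, and the path has a single stage.

How far along is the bond? A convention is needed here: by bond order is meant the Wiberg bond order in the IAO basis, by charge the IAO charge, at B3LYP-D3(BJ)/def2-SVP. The calculation finds C9-N5 with a bond order of 0.49 at the transition state, and C9-N5 stands at 50% of its change in bond order. Around the ring it finds C9-C4 with a bond order of 0.99, C3-C4 with a bond order of 1.53 and C3-N5 with a bond order of 1.12.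

What about the charges on the two atoms that meet? For the carbon the calculation gives C9 with a charge of 0.28 e at the reactant end of the path and C9 with a charge of 0.47 e at the transition state. For the nitrogen it gives N5 with a charge of -0.33 e at the reactant end of the path and N5 with a charge of -0.42 e at the transition state.

Now the energies. One convention again: barriers are counted from the minimum at the reactant end of the path; unless something else is named they are given in electronic energy, in the gas phase, at ωB97M-V/def2-TZVP//B3LYP-D3(BJ)/def2-SVP. The calculation gives a barrier of 82.5 kcal/mol in electronic energy above the minimum at the reactant end of the path at ωB97M-V/def2-TZVP//B3LYP-D3(BJ)/def2-SVP in the gas phase. For the whole step it gives a reaction energy of 73.4 kcal/mol in electronic energy between the minima at the two ends of the path at ωB97M-V/def2-TZVP//B3LYP-D3(BJ)/def2-SVP in the gas phase.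

I go through the guesses one at a time. On the height of the climb: the blind forecast of 86.0 kcal/mol for the barrier in electronic energy above the minimum at the reactant end of the path at ωB97M-V/def2-TZVP//B3LYP-D3(BJ)/def2-SVP in the gas phase came out 3.5 kcal/mol too high. On the position of the saddle point along the path: the blind forecast that the transition state would be late does not hold: the transition state is central. On the length of the new bond: the blind forecast of 1.80 Å for C9-N5 at the transition state came out 0.01 Å too long, which counts as a hit.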